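`C/[N:7]=[CH:9]/[O:3][c:8]1ncc(-c2cccnc2)cn1`

Notes to self, same saddle point at several levels. A methyl group sits on N7, and N7 is drawn double to C9, a carbon that carries one hydrogen and O3. O3 is bonded to C8, a carbon of a six-membered ring with a ring nitrogen on each side of it. The ring carbon opposite C8 is bonded to a second six-membered ring, and that one holds a single nitrogen.

The step as drawn: `C/[N:7]=[CH:9]/[O:3][c:8]1ncc(-c2cccnc2)cn1>>C[N:7]([CH:9]=[O:3])[c:8]1ncc(-c2cccnc2)cn1`. As drawn, from left to right, this step is a Chapman rearrangement.

Reading the two sides against each other: C8-N7 forms and C8-O3 breaks. O3-C9 rises to a double bond, and C9-N7 drops to a single bond. The methyl group stays on N7 on both sides, and the hydrogen stays on C9.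

Two questions to keep open. How high is the saddle point of this step, and how much energy does the step give off? And how far do those two numbers differ from one level to the next?

The saddle point and the minima on both sides were optimised at B3LYP-D3(BJ)/def2-SVP, and every other level here is a single point on those geometries. The setting, unless another is named: electronic energy, B3LYP-D3(BJ)/def2-SVP, the gas phase, with a barrier measured from the reactant at its lowest located minimum. The calculation gives a barrier that comes to 33.4 kcal/mol in electronic energy above the reactant at its lowest located minimum at B3LYP-D3(BJ)/def2-SVP in the gas phase. For the whole step there is a reaction energy of -28.2 kcal/mol in electronic energy between the reactant and the product, each at its lowest located minimum at B3LYP-D3(BJ)/def2-SVP in the gas phase.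

Now the single points, taken functional by functional, and within each functional basis set by basis set. Start with M06-2X/6-31G(d). What does the barrier come to there? On those same geometries the calculation yields a barrier that comes to 36.9 kcal/mol in electronic energy above the reactant at its lowest located minimum at M06-2X/6-31G(d)//B3LYP-D3(BJ)/def2-SVP in the gas phase. The step itself comes out with a reaction energy of -25.0 kcal/mol in electronic energy between the reactant and the product, each at its lowest located minimum at M06-2X/6-31G(d)//B3LYP-D3(BJ)/def2-SVP in the gas phase. Going from B3LYP-D3(BJ)/def2-SVP to M06-2X/6-31G(d)//B3LYP-D3(BJ)/def2-SVP, in electronic energy in the gas phase, raises the barrier, counted from the reactant at its lowest located minimum, by 3.5 kcal/mol.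

Same functional, other basis set: M06-2X/6-311+G(d,p). Here the step has a barrier that comes to 36.3 kcal/mol in electronic energy above the reactant at its lowest located minimum at M06-2X/6-311+G(d,p)//B3LYP-D3(BJ)/def2-SVP in the gas phase. Its energy change is a reaction energy of -25.3 kcal/mol in electronic energy between the reactant and the product, each at its lowest located minimum at M06-2X/6-311+G(d,p)//B3LYP-D3(BJ)/def2-SVP in the gas phase. Going from B3LYP-D3(BJ)/def2-SVP to M06-2X/6-311+G(d,p)//B3LYP-D3(BJ)/def2-SVP, in electronic energy in the gas phase, raises the barrier, counted from the reactant at its lowest located minimum, by 2.9 kcal/mol.

On to the second functional, beginning with ωB97X-D/def2-SVP. On the same geometries the step shows a barrier that comes to 33.5 kcal/mol in electronic energy above the reactant at its lowest located minimum at ωB97X-D/def2-SVP//B3LYP-D3(BJ)/def2-SVP in the gas phase, and for the step as a whole a reaction energy of -28.9 kcal/mol in electronic energy between the reactant and the product, each at its lowest located minimum at ωB97X-D/def2-SVP//B3LYP-D3(BJ)/def2-SVP in the gas phase. Going from B3LYP-D3(BJ)/def2-SVP to ωB97X-D/def2-SVP//B3LYP-D3(BJ)/def2-SVP, in electronic energy in the gas phase, moves the barrier, counted from the reactant at its lowest located minimum, by 0.1 kcal/mol: the two values count as about the same.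

That leaves ωB97X-D/def2-TZVP. For the saddle point I note a barrier that comes to 34.4 kcal/mol in electronic energy above the reactant at its lowest located minimum at ωB97X-D/def2-TZVP//B3LYP-D3(BJ)/def2-SVP in the gas phase. For the product side I note a reaction energy of -25.7 kcal/mol in electronic energy between the reactant and the product, each at its lowest located minimum at ωB97X-D/def2-TZVP//B3LYP-D3(BJ)/def2-SVP in the gas phase.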